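What goes on, step by step, when this azide meets the ring alkene that carries a nitro group?

The bonds to make and change can be read from `C=CC[N:5]=[N+:3]=[N-:2].O=[N+]([O-])[C:4]1=[CH:6]CCC1>>C=CC[N:5]1[N:3]=[N:2][C@@:4]2([N+](=O)[O-])CCC[C@@H:6]12`: N5-C6 forms, N2-C4 forms, and C6-C4 and N5-N3 each drop to a single bond. As drawn, from left to right, this step is a 1,3-dipolar cycloaddition of an azide to an alkene.

Let us take the two partners in turn. The azide `C=CC[N:5]=[N+:3]=[N-:2]` carries its three nitrogens in a row at the end of a side chain, and that chain has a double bond of its own. N5 is the nitrogen joined to the chain, N2 is the terminal nitrogen, and N3 stands between them. As drawn, N3 carries the formal positive charge and N2 the formal negative one.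

The other partner, `O=[N+]([O-])[C:4]1=[CH:6]CCC1`, is a five-membered carbon ring with one double bond and a nitro group on one of the two alkene carbons. C4 is the carbon with the nitro group, and C6 is its partner across the double bond, the one with a hydrogen.

Now the other side of the arrow, `C=CC[N:5]1[N:3]=[N:2][C@@:4]2([N+](=O)[O-])CCC[C@@H:6]12`. Its new ring holds three nitrogens and two carbons, and it shares one edge with the carbon ring. C4 has four neighbours: N2, the nitro nitrogen, C6 and a ring methylene. C6 has N5, C4, a ring methylene and its hydrogen. The double bond of the side chain is drawn the same on both sides.

One convention for the path: what follows is electronic energy at B3LYP-D3(BJ)/def2-SVP in the gas phase wherever nothing else is named, with each barrier counted from the complex of the two partners. By bond order is meant the Wiberg bond order in the IAO basis. The path runs in one stage.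

Keep your eye on N5-C6 and N2-C4: once 4% of the stretch of the path in which the bonds change lies behind, the electronic energy at B3LYP-D3(BJ)/def2-SVP in the gas phase has come to 7.1 kcal/mol above the complex of the two partners; N5-C6 measures 2.42 Å (bond order 0.09), N2-C4 measures 2.68 Å (0.04).

Where does the transition state lie? The transition state lies at 41% of the stretch of the path in which the bonds change.

How high is it? The calculation gives a 14.5 kcal/mol barrier at B3LYP-D3(BJ)/def2-SVP in the gas phase, in electronic energy, above the complex of the two partners, alongside an 18.7 kcal/mol barrier at ωB97M-V/def2-TZVP//B3LYP-D3(BJ)/def2-SVP in the gas phase, in electronic energy, above the complex of the two partners.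

How far have the bond changes come at that saddle point? Judged by how far the bond changes have come at the transition state, 32% on average (under 40% early, over 60% late), the transition state is early; the per cent of the stretch says where it lies on the way, which is another measure.

Now N5-C6 and N2-C4 once more: once 96% of the stretch of the path in which the bonds change lies behind, the electronic energy at B3LYP-D3(BJ)/def2-SVP in the gas phase has come to 17.9 kcal/mol below the complex of the two partners; N5-C6 measures 1.53 Å (bond order 0.92), N2-C4 measures 1.64 Å (0.87).

From the point at 96% of that stretch the energy has 7.2 kcal/mol yet to fall to the minimum at the product end of the path. The step comes out with a -25.1 kcal/mol reaction energy at B3LYP-D3(BJ)/def2-SVP in the gas phase, in electronic energy, between the minima at the two ends of the path.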